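`COC[C:2](=[CH2:8])[O:6][B:1](C)C.C[CH:4]=[O:9]>>COC[C:2]([CH2:8][C@H:4](C)[O:9][B:1](C)C)=[O:6]`

`C[B:1](C)[O:6][C:2](C1CC1)=[CH2:8].C[CH:4]=[O:9]>>C[B:1](C)[O:9][C@H:4](C)[CH2:8][C:2](C1CC1)=[O:6]`

The pair shown is made of two reactions of a single class: each time, from left to right as drawn, an aldol addition of a boron enolate to an aldehyde over a ring of six in which boron passes from the enolate's oxygen to the aldehyde's.

The methoxymethyl member and the cyclopropyl member share one molecule on the left-hand side, acetaldehyde, `C[CH:4]=[O:9]`, whose carbonyl group joins C4 to O9 by a double bond. The other left-hand molecule is in each case a boron enolate: C2 is doubly bonded to the methylene carbon C8 and singly bonded to O6, and O6 carries B1 with its two methyl groups. The right-hand side of each member is a single molecule, a ketone with boron on the oxygen of its chain. Two bonds are new there: C8-C4 forms and links the two molecules through carbon, and B1-O9 forms and places boron on the aldehyde's oxygen. O6-B1 breaks. C2-O6 rises to a double bond, while C8-C2 and O9-C4 each drop to a single bond. The one group that is changed stands on C2. In the methoxymethyl member it is the methoxymethyl group, bound through its methylene carbon; in the cyclopropyl member it is the cyclopropyl group, a ring of three carbons bound through one of them. On the left-hand side, C2 is the enolate carbon; on the right-hand side, it is the ketone's carbonyl carbon. On both sides the group stands directly on an atom whose bonds change.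

The four reaction energies are electronic energies, computed at B3LYP-D3(BJ)/def2-SVP; the four numbers rest on the structures optimised in the gas phase; one definition serves both members: right-hand side less left-hand side, taken between the separate, relaxed molecules of the two sides; lower means more negative or less positive, and a lower member is named only where the two differ by more than 1.0 kcal/mol.

The methoxymethyl member's reaction energy in the gas phase amounts to -31.0 kcal/mol, the cyclopropyl member's to -33.1 kcal/mol, so that the cyclopropyl member lies 2.1 kcal/mol lower.

In a conductor-like polarizable continuum model of acetonitrile the reaction energy of the methoxymethyl member is -29.1 kcal/mol and that of the cyclopropyl member -31.9 kcal/mol; the difference comes to 2.8 kcal/mol, and the lower value belongs to the cyclopropyl member.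

Subtracting the methoxymethyl member's reaction energy from the cyclopropyl member's gives the energy of a formal exchange: the cyclopropyl member's reaction forwards, the methoxymethyl member's backwards.

Putting the conductor-like model of acetonitrile in place of the gas phase shifts the methoxymethyl member's reaction energy by +1.9 kcal/mol and the cyclopropyl member's by +1.2 kcal/mol; with its sign, the difference is -2.1 kcal/mol before and -2.8 kcal/mol after the change, 0.7 kcal/mol apart.

For 43 counted pairs from 38 reactions of the class, the median shift of a reaction energy is 0.8 kcal/mol in size, the median change of a difference 0.5 kcal/mol; eight in ten differences change by 1.0 kcal/mol or less; 29 pairs can be ranked in the gas phase, and in the conductor-like model of acetonitrile the ranking is unchanged in 27, reversed in none and lost, as too close, in 2; this pair is one of the pairs counted for the class.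

Given a further pair from this class, carry the difference in the gas phase over unchanged; eight times out of ten the difference in the conductor-like model of acetonitrile lies within 1.0 kcal/mol of that; of the 29 ranked pairs the ranking survives in 27; for a single reaction energy the median shift is 0.8 kcal/mol: above a difference's 0.5 kcal/mol, yet under twice that; the accuracy of the continuum model is not what these counts test.

Carried over unchanged, this pair's difference would be off by 0.7 kcal/mol, within the 1.0 kcal/mol allowed; the ranking is the same both times: the cyclopropyl member lies lower in the gas phase and in the conductor-like model of acetonitrile.

How often such an estimate holds was counted on some computed cases of the class; for further cases it may hold less often.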